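Read as drawn, the five-membered ring of `O=[c:2]1[o:7][c:8](-c2ccccc2)[n:3][n:1]1C(F)(F)F` carries the trifluoromethyl group on N1 and the phenyl group on C8. The carbonyl carbon C2 stands between N1 and the ring oxygen O7, and N3 links N1 to C8. The reaction as drawn is `O=[c:2]1[o:7][c:8](-c2ccccc2)[n:3][n:1]1C(F)(F)F>>O=[C:2]=[O:7].FC(F)(F)[N-:1][N+:3]#[C:8]c1ccccc1`.

As drawn, from left to right, this step is a loss of carbon dioxide from a 1,3,4-oxadiazol-2(3H)-one to a nitrile imine.

Two bonds break, C8-O7 and N1-C2. C2 keeps O7 and its exocyclic oxygen, so these three atoms leave as `O=[C:2]=[O:7]`, in which C2-O7 is a double bond. The chain of C8, N3 and N1 keeps both substituents and ends as `FC(F)(F)[N-:1][N+:3]#[C:8]c1ccccc1`, with C8-N3 drawn as a triple bond.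

The forecaster reasoned that the phenyl group should delocalize the positive character building on C8, and that the trifluoromethyl group should stabilize the negative charge gathering on N1. The forecaster thought the barrier would come from breaking two sigma bonds in one step, with the ring losing its cyclic conjugation before the new pi bonds were gained. The forecaster expected the step to be uphill in electronic energy, since the gain of carbon dioxide should not fully pay for turning a conjugated heterocycle into a reactive dipole.

For the numbers, what follows is electronic energy at ωB97M-V/def2-TZVP on geometries from B3LYP-D3(BJ)/def2-SVP in the gas phase wherever nothing else is named, with each barrier counted from the reactant at its lowest located minimum. For this step, the calculation arrives at a barrier in electronic energy above the reactant at its lowest located minimum at ωB97M-V/def2-TZVP//B3LYP-D3(BJ)/def2-SVP in the gas phase that comes to 54.2 kcal/mol. The blind forecast of 38.0 kcal/mol for the barrier in electronic energy above the reactant at its lowest located minimum at ωB97M-V/def2-TZVP//B3LYP-D3(BJ)/def2-SVP in the gas phase came out 16.2 kcal/mol too low.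

Turning to the level of theory, keeping the structures of the saddle point and of the minima on both sides as B3LYP-D3(BJ)/def2-SVP gave them, the barrier in electronic energy above the reactant at its lowest located minimum in the gas phase is 49.6 kcal/mol at B3LYP-D3(BJ)/def2-SVP, 49.3 kcal/mol at B3LYP-D3(BJ)/6-31G(d), 53.7 kcal/mol at PBE0-D3(BJ)/def2-TZVP, 53.9 kcal/mol at ωB97X-D/def2-TZVP and 54.2 kcal/mol at ωB97M-V/def2-TZVP. The geometry's own level serves as the reference for three shifts. The first comparison keeps the functional, and going from B3LYP-D3(BJ)/def2-SVP to B3LYP-D3(BJ)/6-31G(d)//B3LYP-D3(BJ)/def2-SVP, in electronic energy in the gas phase, moves the barrier, counted from the reactant at its lowest located minimum, by 0.3 kcal/mol, which counts as about the same. A change of functional and basis set comes next, where going from B3LYP-D3(BJ)/def2-SVP to PBE0-D3(BJ)/def2-TZVP//B3LYP-D3(BJ)/def2-SVP, in electronic energy in the gas phase, raises the barrier, counted from the reactant at its lowest located minimum, by 4.1 kcal/mol. In the remaining comparison, going from B3LYP-D3(BJ)/def2-SVP to ωB97X-D/def2-TZVP//B3LYP-D3(BJ)/def2-SVP, in electronic energy in the gas phase, raises the barrier, counted from the reactant at its lowest located minimum, by 4.3 kcal/mol.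

Solvent comes last, in two continuum treatments of each of two solvents. For the first solvent, going from the gas phase to a conductor-like polarizable continuum model of acetonitrile at B3LYP-D3(BJ)/def2-SVP, in electronic energy, lowers the barrier, counted from the reactant at its lowest located minimum, by 3.3 kcal/mol, and going from the gas phase to the SMD (solvation model based on density) continuum model of acetonitrile at B3LYP-D3(BJ)/def2-SVP, in electronic energy, lowers the barrier, counted from the reactant at its lowest located minimum, by 3.1 kcal/mol. For the second solvent, going from the gas phase to a conductor-like polarizable continuum model of toluene at B3LYP-D3(BJ)/def2-SVP, in electronic energy, lowers the barrier, counted from the reactant at its lowest located minimum, by 1.7 kcal/mol, and going from the gas phase to the SMD (solvation model based on density) continuum model of toluene at B3LYP-D3(BJ)/def2-SVP, in electronic energy, lowers the barrier, counted from the reactant at its lowest located minimum, by 1.6 kcal/mol.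

The path ends with a reaction energy of 33.3 kcal/mol in electronic energy between the minima at the two ends of the path at ωB97M-V/def2-TZVP//B3LYP-D3(BJ)/def2-SVP in the gas phase. The path also has a reaction energy of 29.1 kcal/mol in electronic energy between the minima at the two ends of the path at B3LYP-D3(BJ)/def2-SVP in the gas phase. The step shows a reaction energy of 38.3 kcal/mol in electronic energy between the separate, relaxed molecules of the two sides at ωB97M-V/def2-TZVP//B3LYP-D3(BJ)/def2-SVP in the gas phase. The blind forecast of 17.0 kcal/mol for the reaction energy in electronic energy between the separate, relaxed molecules of the two sides at ωB97M-V/def2-TZVP//B3LYP-D3(BJ)/def2-SVP in the gas phase came out 21.3 kcal/mol too low.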